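A: We start at the reactant end of the path, and the reaction as drawn is `COc1cccc(/[C:6](=[N:3]\C)[N:7]=[N+:4]=[N-:2])c1>>COc1cccc(-[c:6]2[n:3](C)[n:2][n:4][n:7]2)c1`.

B: As drawn, from left to right, this step is an azide-tetrazole ring closure.

A: On the left, C6 carries the benzene ring, a double bond to N3 and a single bond to N7. The benzene ring has a methoxy group meta to C6, and N3 bears a methyl group. The chain N7, N4, N2 is the azide group, with the formal positive charge on N4 and the formal negative charge on the terminal atom N2.

B: At this end, what is N2 bonded to?

A: Only N4. N3 has C6 and the methyl carbon as its neighbours.

B: And on the right?

A: C6, N3, N2, N4 and N7 make a five-membered ring of one carbon and four nitrogens. The methyl group stays on N3 and the benzene ring stays on C6.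

B: Which end of the azide group ends up bonded to N3?

A: The terminal one. N3-N2 is the new bond, and it closes the ring. N7 is bonded to C6 on both sides of the arrow. In the ring as drawn, C6-N7 gains double-bond character, and N3-C6 and N4-N7 each drop to a single bond. No bond is drawn as breaking.

B: That leaves the path itself to follow, and the numbers need their ground.

A: Unless something else is named, an energy here is an electronic energy at B3LYP-D3(BJ)/def2-SVP in the gas phase, and a barrier is counted from the minimum at the reactant end of the path. Charges are IAO charges and bond orders are Wiberg bond orders in the IAO basis.

B: Where does the transition state lie?

A: The transition state lies at 32% of the stretch of the path in which the bonds change, and judged by how far the bond changes have come, the transition state is early.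

B: How do N3 and N2 stand at that point?

A: 32% into the stretch of the path in which the bonds change, the electronic energy at B3LYP-D3(BJ)/def2-SVP in the gas phase stands at 13.0 kcal/mol above the minimum at the reactant end of the path; N3-N2 is 2.20 Å long (bond order 0.32).

B: And what barrier does that make?

A: The calculation gives a 13.0 kcal/mol barrier in electronic energy above the minimum at the reactant end of the path at B3LYP-D3(BJ)/def2-SVP in the gas phase. Beside it stands a 13.8 kcal/mol barrier in electronic energy above the minimum at the reactant end of the path at ωB97M-V/def2-TZVP//B3LYP-D3(BJ)/def2-SVP in the gas phase.

B: In how many stages do the bonds change?

A: Along the path the bonds change in one stage.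

B: Where on the stretch does N3-N2 reach its midpoint?

A: N3-N2 is half changed at 58% of the stretch of the path in which the bonds change.

B: And what does N3-N2 look like further along?

A: 77% into the stretch of the path in which the bonds change, the electronic energy at B3LYP-D3(BJ)/def2-SVP in the gas phase stands at 0.8 kcal/mol above the minimum at the reactant end of the path; N3-N2 is 1.68 Å long (bond order 0.87). The point at 77% of that stretch is not the path's end: its energy stands 19.2 kcal/mol above the minimum at the product end of the path. The step carries a reaction energy of -18.4 kcal/mol in electronic energy between the minima at the two ends of the path at B3LYP-D3(BJ)/def2-SVP in the gas phase.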